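In `FC(F)(F)O[C:7]1=[C:5](F)[C:3](=[O:6])[C:8](=[O:9])[O:10]1>>[O+:9]#[C-:8].FC(F)(F)O[C:7](=[O:10])[C:5](F)=[C:3]=[O:6]`, the bonds that have to break are O10-C8 and C8-C3, and no bond forms between atoms that were apart. The ring as drawn has five atoms, O10, C7, C5, C3 and C8, and these two bonds are the ones that hold C8 in it. Once both are gone, C8 leaves with O9 as `[C-]#[O+]`, and the rest of the ring opens to the chain `[O:6]=[C:3]=[C:5](F)[C:7](=[O:10])OC(F)(F)F`. In that chain O10-C7 rises to a double bond, C3-C5 rises to a double bond, and C5-C7 drops to a single bond. C3 keeps O6 and ends doubly bonded to both O6 and C5. The fluorine stays on C5, and the oxygen with the trifluoromethyl group stays on C7.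

The step drawn here, read from left to right, is a loss of carbon monoxide from a furan-2,3-dione to an alpha-oxoketene.

The saddle point and the minima on both sides were optimised at B3LYP-D3(BJ)/def2-SVP, and each further level here is a single point on those geometries. Three questions are open. How high does the saddle point stand above the ring? What energy separates the ring from the two products? How far does each number differ from one level to the next?

Unless the sentence names something else, read every energy as electronic energy at B3LYP-D3(BJ)/def2-SVP in the gas phase and every barrier as measured from the reactant at its lowest located minimum.

The geometry's own level comes first. The passage from the ring to the saddle point costs a 19.1 kcal/mol barrier in electronic energy above the reactant at its lowest located minimum at B3LYP-D3(BJ)/def2-SVP in the gas phase. For the whole step, the calculation has a 13.0 kcal/mol reaction energy in electronic energy between the separate, relaxed molecules of the two sides at B3LYP-D3(BJ)/def2-SVP in the gas phase.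

On the same structures, the saddle point stands at a 16.5 kcal/mol barrier in electronic energy above the reactant at its lowest located minimum at M06-2X/6-311+G(d,p)//B3LYP-D3(BJ)/def2-SVP in the gas phase. From B3LYP-D3(BJ)/def2-SVP to M06-2X/6-311+G(d,p)//B3LYP-D3(BJ)/def2-SVP the barrier, counted from the reactant at its lowest located minimum, falls by 2.6 kcal/mol; both barriers are in electronic energy in the gas phase. The two sides of the step are separated by a 4.5 kcal/mol reaction energy in electronic energy between the separate, relaxed molecules of the two sides at M06-2X/6-311+G(d,p)//B3LYP-D3(BJ)/def2-SVP in the gas phase.

Once more on the same structures, the two sides of the step are separated by a 6.1 kcal/mol reaction energy in electronic energy between the separate, relaxed molecules of the two sides at ωB97M-V/def2-TZVP//B3LYP-D3(BJ)/def2-SVP in the gas phase. The passage to the saddle point costs a 17.6 kcal/mol barrier in electronic energy above the reactant at its lowest located minimum at ωB97M-V/def2-TZVP//B3LYP-D3(BJ)/def2-SVP in the gas phase. From B3LYP-D3(BJ)/def2-SVP to ωB97M-V/def2-TZVP//B3LYP-D3(BJ)/def2-SVP the barrier, counted from the reactant at its lowest located minimum, falls by 1.5 kcal/mol; both barriers are in electronic energy in the gas phase.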